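For the step `C[O:9][CH:6](N)[CH:5](C)[NH:1]O>>C[O:9][CH:5](C)[CH:6](N)[NH:1]O`, what barrier do two calculations on one set of geometries give, how does the difference between them stand among the steps of its class, and what is to be allowed for on a next step of that class?

C6 carries a hydrogen, an amino group and O9, the oxygen of a methoxy group. Its neighbour C5 carries a hydrogen, a methyl group and N1, the nitrogen of a hydroxyamino group; N1 bears one hydrogen and the hydroxy group. The steps classed with this one are steps that start from one molecule, taken from two public data sets and computed anew; they share one pattern of bonds with it: a carbon-nitrogen bond forms, a carbon-oxygen bond forms, a carbon-nitrogen bond breaks and a carbon-oxygen bond breaks. The class takes in which changing bonds share an atom and leaves out all else in a structure; in size the members go up to 10 non-hydrogen atoms.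

The reactant is an open chain with no ring as drawn, and each of the two bonded carbons holds one of the groups that changes place. C6-O9 breaks and C5-N1 breaks. C6-N1 forms and C5-O9 forms. At the saddle point the reacting atoms C5, C6, N1 and O9 form a ring of four atoms. In the product, C5 bears the methoxy group beside its methyl group, and C6 bears the hydroxyamino group beside its amino group, so C6 now holds two nitrogens.

Barriers from the minimum at the reactant end of the path, in electronic energy, in the gas phase, on geometries optimised at B3LYP-D3(BJ)/def2-SVP. This step's barrier reads 83.8 kcal/mol at B3LYP-D3(BJ)/def2-SVP and 91.6 kcal/mol at ωB97M-V/def2-TZVP, a move by +7.8 kcal/mol. That move has a median of +1.4 kcal/mol in its class (107 steps computed alike) and runs from -1.9 kcal/mol to +6.9 kcal/mol in eight of ten: this step lies over the upper end of that span. The class moves by +1.4 kcal/mol in the median, by less than its allowance; on a single step the median may help or not; what carries over to a next step computed alike is the barrier at B3LYP-D3(BJ)/def2-SVP plus the class's median, with an allowance of 5.5 kcal/mol, as an estimate of the barrier at ωB97M-V/def2-TZVP: it held in eight of ten or more of these steps. Two distances for this step: 7.8 kcal/mol between its barriers at B3LYP-D3(BJ)/def2-SVP and at ωB97M-V/def2-TZVP as they stand, 6.4 kcal/mol once the median is added (85.2 kcal/mol): the latter is outside the allowance. The 107 steps counted include this step.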